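Methyl member: `C[C:8]([CH:2]=[CH2:9])=[CH2:3].O=C1C[C:5](=[CH2:7])C(=O)O1>>C[C:8]1=[CH:2][CH2:9][CH2:7][C@@:5]2(CC(=O)OC2=O)[CH2:3]1`

Methoxy member: `CO[C:8]([CH:2]=[CH2:9])=[CH2:3].O=C1C[C:5](=[CH2:7])C(=O)O1>>CO[C:8]1=[CH:2][CH2:9][CH2:7][C@@:5]2(CC(=O)OC2=O)[CH2:3]1`

As drawn, from left to right, either reaction is a Diels-Alder reaction.

Same in both: the partner, a five-membered cyclic anhydride whose ring carbon C5 carries an exocyclic methylene, C7. The double bond C7-C5 is the dienophile's. Also the same: the four-carbon chain of the diene, running C3, C8, C2, C9, with double bonds C8-C3 and C9-C2 on either side of the single bond C2-C8. Bond changes, told once for both reactions: C9-C7 forms and C3-C5 forms. C7-C5 drops to a single bond, C9-C2 drops to a single bond, C8-C3 drops to a single bond, and C2-C8 rises to a double bond.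

The one thing to keep straight is the group on C8: a methyl group in the methyl member, a methoxy group, joined through its oxygen, in the methoxy member. C8 is an inner carbon of the diene. It forms no new bond itself, and it stands next to C3, which does.

Each product is a spiro compound. C5 is shared by the intact anhydride ring and a new six-membered ring of C5, C7, C9, C2, C8 and C3. That new ring is a cyclohexene with its double bond at C2-C8, and the varied group stays on C8.

Both members' barriers are counted from the separated molecules; which barrier is the lower is said only for gaps over 1.0 kcal/mol; no structure is optimised anew for either level: the geometries are those of B3LYP-D3(BJ)/def2-SVP; every barrier below is an electronic energy in the gas phase.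

The barriers at B3LYP-D3(BJ)/def2-SVP are 8.5 kcal/mol for the methyl member and 9.5 kcal/mol for the methoxy member; the gap, 1.0 kcal/mol, is too close to call.

The methyl member comes to a barrier of 16.2 kcal/mol at ωB97M-V/def2-TZVP, the methoxy member to one of 17.4 kcal/mol; between the two lies a gap of 1.2 kcal/mol, the methyl member being the lower.

Between B3LYP-D3(BJ)/def2-SVP and ωB97M-V/def2-TZVP the two barriers move by +7.7 kcal/mol (the methyl member) and +7.9 kcal/mol (the methoxy member); the gap, the methoxy member's barrier less the methyl member's, goes from +1.0 kcal/mol to +1.2 kcal/mol: a move of 0.2 kcal/mol.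

Among 3,504 counted pairs that 3,747 reactions of the class form, a single barrier moves by a median of 6.8 kcal/mol, the gap of a pair by a median of 0.4 kcal/mol, signs left aside; eight of ten gaps stay within 0.8 kcal/mol; 2,050 of the pairs have a gap that is called at B3LYP-D3(BJ)/def2-SVP: at ωB97M-V/def2-TZVP the order is kept in 1,708 of these, turned round in 3 and too close to call in 339; this pair is one of those counted.

With a further pair of the class in view, the gap at ωB97M-V/def2-TZVP is estimated as the gap at B3LYP-D3(BJ)/def2-SVP, plus or minus 0.8 kcal/mol in eight cases of ten; a single barrier is another matter: its median move, 6.8 kcal/mol, is at least twice the gap's, 0.4 kcal/mol; none of these numbers says how accurate either level is.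

This pair's gap moves by 0.2 kcal/mol, within the allowance of 0.8 kcal/mol; and an order that cannot be called at B3LYP-D3(BJ)/def2-SVP is called at ωB97M-V/def2-TZVP: the lower barrier is the methyl member's.

How often such an estimate holds was counted on some computed cases of the class; for further cases it may hold less often.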